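In `NC[C:8](O[CH2:6][CH2:3][OH:7])=[O:9]` the carbonyl carbon C8 carries the carbonyl oxygen O9, an aminomethyl group and the ester oxygen. That ester oxygen is bonded to the methylene carbon C6, C6 is bonded to the second methylene carbon C3, and C3 bears the hydroxyl oxygen O7 with its hydrogen H7. The products are `NC[C:8]1([OH:9])O[CH2:6]1` and `[O:7]=[CH2:3]`. Reading from one side of the equation to the other, four bonds change as drawn. C6-C8 forms. In the reactant both of these carbon atoms are bonded to the ester oxygen. In the product the two carbon atoms and the ester oxygen make up a ring of three atoms. O9-H7 forms, which turns the carbonyl oxygen into a hydroxyl group, while O7-H7 breaks. C6-C3 breaks and sets C3 free with O7 as the second product. C3-O7 rises to a double bond, and C8-O9 drops to a single bond. At the saddle point the reacting atoms H7, O7, C3, C6, C8 and O9 form a ring of six atoms.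

The saddle point and the minima on both sides of it were optimised at B3LYP-D3(BJ)/def2-SVP in the gas phase; each of the other levels enters as a single point on those geometries. How high is the climb to this saddle point? How does the number move when the level is changed? What does the dispersion term contribute? As a convention for what follows, energies are given in electronic energy at B3LYP-D3(BJ)/def2-SVP in the gas phase, unless something else is named, and a barrier is counted from the minimum at the reactant end of the path.

For the climb itself, the calculation gives a barrier of 75.1 kcal/mol in electronic energy above the minimum at the reactant end of the path at B3LYP-D3(BJ)/def2-SVP in the gas phase. With the dispersion term left out, the calculation gives a barrier of 77.0 kcal/mol in electronic energy above the minimum at the reactant end of the path at B3LYP/def2-SVP//B3LYP-D3(BJ)/def2-SVP in the gas phase. Next in the series, the calculation gives a barrier of 73.9 kcal/mol in electronic energy above the minimum at the reactant end of the path at M06-2X/def2-TZVP//B3LYP-D3(BJ)/def2-SVP in the gas phase. The fourth value from the calculation is a barrier of 76.5 kcal/mol in electronic energy above the minimum at the reactant end of the path at ωB97M-V/def2-TZVP//B3LYP-D3(BJ)/def2-SVP in the gas phase.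

The energy between the two ends of the path is the second quantity to ask about. Here the calculation gives a reaction energy in electronic energy between the minima at the two ends of the path at B3LYP-D3(BJ)/def2-SVP in the gas phase that comes to 46.8 kcal/mol. Then comes a reaction energy in electronic energy between the minima at the two ends of the path at B3LYP/def2-SVP//B3LYP-D3(BJ)/def2-SVP in the gas phase that comes to 47.2 kcal/mol. The calculation further gives a reaction energy in electronic energy between the minima at the two ends of the path at M06-2X/def2-TZVP//B3LYP-D3(BJ)/def2-SVP in the gas phase that comes to 43.4 kcal/mol. The series closes with a reaction energy in electronic energy between the minima at the two ends of the path at ωB97M-V/def2-TZVP//B3LYP-D3(BJ)/def2-SVP in the gas phase that comes to 44.5 kcal/mol.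

The shifts against the level of the geometry come in the same order. According to the calculation, at B3LYP-D3(BJ)/def2-SVP, in electronic energy, the D3(BJ) dispersion term lowers the barrier, counted from the minimum at the reactant end of the path, by 1.9 kcal/mol. According to the calculation, in electronic energy in the gas phase, the change from B3LYP-D3(BJ)/def2-SVP to M06-2X/def2-TZVP//B3LYP-D3(BJ)/def2-SVP lowers the barrier, counted from the minimum at the reactant end of the path, by 1.2 kcal/mol. For the remaining level the calculation finds that in electronic energy in the gas phase, the change from B3LYP-D3(BJ)/def2-SVP to ωB97M-V/def2-TZVP//B3LYP-D3(BJ)/def2-SVP raises the barrier, counted from the minimum at the reactant end of the path, by 1.4 kcal/mol.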